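How high is the barrier when a ring turns against its neighbour in these two molecules? The first drawing is compound P, `c1c[c:6]([Cl:5])[c:7]([cH:1]c1)-[c:2]1[c:4]2c(nc(NC)[n:3]1)N(C(NC2)=O)c1c(Cl)cccc1Cl`, and the second is compound Q, `FC(F)(F)c1c(C(=O)n2c3cccc([c:13]3[c:14]([n:9]2)-[c:8]2[c:16](cc(c[cH:12]2)C(O)=O)[Cl:15])[F:10])c(Cl)ccc1`. The step, each time, is a turn around the bond linking two aromatic rings, by way of the flat form. Reading the labels, the moving bond is C7-C2 in compound P and C14-C8 in compound Q, and each one runs from a benzene ring to a ring holding nitrogen. In compound P that partner is a six-membered ring with two nitrogens and a second six-membered ring fused on, while in compound Q it is a five-membered ring with two nitrogens and a benzene ring fused on. Geometries and energies stem from OrbMol v2 (a neural network potential). Away from the moving bond, compound P carries a methylamino group and a urea inside its fused ring, with a dichlorophenyl ring on the urea nitrogen, and compound Q carries a carboxylic acid on its benzene ring and an aroyl group on a ring nitrogen. The molecules differ in more than the groups beside the axis. Start and end are drawn alike, with every bond kept, and the whole job is one ring swinging through.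

Compound P first. Next to the axis of compound P, C6 bears a chlorine, C1 bears a hydrogen, C4 belongs to a fused ring and N3 is bare. Going through the plane brings C6 of compound P past N3 and C1 past C4. Energies are gas-phase electronic energy, measured from the starting form. The path runs over a saddle point 14.8 kcal/mol above the start for compound P. A single starting conformer stands behind each barrier. The angle between the two ring planes of compound P reads 5° at the top of the barrier, against about 70° in the starting form and about 70° in the final form. Where C6 of compound P passes N3, the nearest approach is Cl5···N3 at 2.79 Å. The end of compound P lies at 0.0 kcal/mol against the start, which counts as level.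

Now the second drawing, same routine. Of the four atoms beside the axis of compound Q, C13 belongs to a fused ring, N9 is bare, C16 bears a chlorine and C12 bears a hydrogen. In the flat form of compound Q C13 lines up with C12, and N9 with C16. The path here runs over a 5.9 kcal/mol barrier for compound Q. The twist about C14-C8 of compound Q is about 55° in the starting form, 0° at the top of the barrier and about 55° in the final form. The torsion C13-C14-C8-C16 of compound Q measures 180° at the top of the barrier. On the drawing, F10 sits on the carbon beside C13, H12 sits on C12, and Cl15 sits on C16. At the top of the barrier, where C13 of compound Q meets C12, F10···H12 is down to 1.93 Å. The potential was trained to match ωB97M-V with def2-TZVPD. Where N9 of compound Q passes C16, the nearest approach is N9···Cl15 at 2.82 Å. The angle C14-C8-C16 of compound Q goes from 123° in the starting form to 124° at the top of the barrier and to 123° in the final form. C14-C8 of compound Q is 1.48 Å at all three points. The end of compound Q lies at 0.3 kcal/mol against the start, which counts as level. Each molecule has a single located saddle point here, and more may exist. Last job for these notes: set the pair side by side. From compound Q to compound P the barrier goes up by 8.9 kcal/mol.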